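`CC(=O)N(C)c1cccc[c:7]1-[c:9]1[n:3][o:2][c:8](=O)[o:6]1>>CC(=O)N(C)c1cccc[c:7]1[N:3]=[C:9]=[O:6].O=[C:8]=[O:2]`

`O=[c:8]1[o:2][n:3][c:9](-[c:7]2ccccc2Cc2ccccc2)[o:6]1>>O=[C:8]=[O:2].c1ccc(Cc2cccc[c:7]2[N:3]=[C:9]=[O:6])cc1`

The two reactions drawn here belong to one class: read from left to right, each is a loss of carbon dioxide from a dioxazolone to an isocyanate (the Lossen type).

The two reactants differ in one group: the acetyl(methyl)amino member carries a nitrogen bonded to the benzene ring, to a methyl group and to an acetyl group, where the benzyl member carries a methylene carbon bonded to the benzene ring and to a phenyl ring. Everything else in the two drawings is the same. Each reactant is a benzene ring with two neighbouring substituents: the changed group and a dioxazolone, a ring of five atoms. Around that ring run C9, N3, O2, C8 and O6. C8 bears the carbonyl oxygen, N3 is double-bonded to C9, and C9 is bonded to C7 of the benzene ring. The changed group stands on the ring carbon next to C7. It sits on no reacting atom, but beside one that gains one bond and loses another. The bond changes are the same in both members. C7-N3 forms. C7-C9, N3-O2 and C8-O6 break. C9-O6 rises to a double bond, and O2-C8 rises to a double bond. The products of each reaction are two molecules. One is carbon dioxide, built from C8, O2 and the carbonyl oxygen. The other is the aryl isocyanate, in which C7 carries N3, with C9 between N3 and O6, and the changed group is untouched.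

No lower barrier is named where the two lie within 1.0 kcal/mol; for either member a barrier is the height above the reactant at its lowest located minimum; one set of geometries, from B3LYP-D3(BJ)/def2-SVP, serves both kinds of energy, and the harmonic frequencies come from there too; every barrier below is computed at B3LYP-D3(BJ)/def2-SVP in the gas phase; the free energies are for 298.15 K, each molecule taken as an ideal gas at 1 atm. The acetyl(methyl)amino member comes to a barrier of 40.1 kcal/mol in electronic energy, the benzyl member to one of 38.3 kcal/mol: the benzyl member has the lower barrier, by 1.8 kcal/mol. In free energy one finds a barrier of 36.7 kcal/mol for the acetyl(methyl)amino member and of 34.9 kcal/mol for the benzyl member; between the two lies a gap of 1.8 kcal/mol, the benzyl member being the lower. With the change of the kind of energy the acetyl(methyl)amino member's barrier moves by -3.4 kcal/mol and the benzyl member's by -3.4 kcal/mol; the gap, the benzyl member's barrier less the acetyl(methyl)amino member's, stays at -1.8 kcal/mol: unchanged to the tenth. Across 269 counted pairs of 190 reactions in this class, the sizes of the moves have these medians: 4.3 kcal/mol for a barrier, 0.2 kcal/mol for a gap; for eight of ten gaps the move is 0.5 kcal/mol or less; 63 of the pairs have a gap that is called in electronic energy: in free energy the order is kept in 36 of these, turned round in none and too close to call in 27; this pair is one of those counted. When a further pair of the class is taken up, take the gap in electronic energy as the estimate of the gap in free energy, usually to within 0.5 kcal/mol; a barrier by itself moves by 4.3 kcal/mol in the median, at least twice as far as a gap (0.2 kcal/mol); what is counted is what the change of the kind of energy does to a pair's gap, not the error of the harmonic treatment. Here the gap moves by 0.0 kcal/mol, which is within the allowance of 0.5 kcal/mol; the benzyl member has the lower barrier in electronic energy and in free energy alike: the order holds.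

How often such an estimate holds was counted on some computed cases of the class; for further cases it may hold less often.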